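Start with the bonds in `[CH2:5]=[S+:3][O-:8].CCOC(=O)[C:7]#[CH:4]>>CCOC(=O)[C:7]1=[CH:4][O:8][S:3][CH2:5]1`: C5-C7 and O8-C4 have to be made, C5-S3 drops to a single bond, and C7-C4 drops to a double bond. As drawn, from left to right, this step is a 1,3-dipolar cycloaddition of a sulfine (a thiocarbonyl oxide) to an alkyne. Take the sulfine, `[CH2:5]=[S+:3][O-:8]`. It is a chain of three heavy atoms. C5 is a methylene end, a carbon with two hydrogens and a double bond to S3. S3 stands in the middle of the chain and carries the formal plus charge. O8 stands at the other end, on a single bond to S3, and carries the formal minus charge. S3-O8 is drawn as a single bond on both sides of the arrow. Now the alkyne, `CCOC(=O)[C:7]#[CH:4]`, which is a terminal one. C4 carries one hydrogen. C7 carries the ethyl ester group, attached through the carbonyl carbon. Each partner has two different ends, and the drawn product pairs them in one way: the methylene end C5 is joined to the ester-bearing carbon C7, and the oxygen end O8 is joined to the hydrogen-bearing carbon C4. The ethyl ester group itself stays as it is drawn. The product, `CCOC(=O)[C:7]1=[CH:4][O:8][S:3][CH2:5]1`, is a neutral five-membered ring, closed by the two new bonds, in which the ester group stands on the alkene carbon C7, the hydrogen on C4 shares that carbon with O8, and an uncharged S3 links O8 to the methylene carbon C5. On geometries from B3LYP-D3(BJ)/def2-SVP throughout: electronic energies in the gas phase, with barriers from the separated molecules. At M06-2X/def2-TZVP this step's barrier is 18.1 kcal/mol, at ωB97M-V/def2-TZVP 18.3 kcal/mol: a move by +0.2 kcal/mol. Of its class 511 steps are computed alike: for them that move has a median of -0.5 kcal/mol, and eight of ten lie between -1.1 kcal/mol and +0.2 kcal/mol: this step lies at the upper edge of that span. The class's median move, -0.5 kcal/mol, is small: what counts on a next step of this class computed alike is the allowance: the barrier at M06-2X/def2-TZVP with the median added came within 0.7 kcal/mol of the barrier at ωB97M-V/def2-TZVP in eight of ten or more of these steps. For this step the sum is 17.6 kcal/mol and the barrier at ωB97M-V/def2-TZVP 18.3 kcal/mol: 0.7 kcal/mol apart, within the allowance.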